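`CC(C)O[CH2:9][C:1](=O)[CH:7]=[N+:4]=[N-:8]`

Seeing these structures, the forecaster thought that dinitrogen would leave C7 while the alkoxymethyl group would migrate from C1 to C7. Let us first check what you can read off the drawing yourselves. The reactant is `CC(C)O[CH2:9][C:1](=O)[CH:7]=[N+:4]=[N-:8]`, and the products are `CC(C)O[CH2:9][CH:7]=[C:1]=O` and `[N:4]#[N:8]`. As drawn, from left to right, this step is a Wolff rearrangement. In the reactant, C1 carries the carbonyl oxygen and is bonded to both C9 and C7, while C7 carries N4 and N4 carries N8. In the product, C9 is bonded to C7. So C9-C7 forms, C9-C1 and C7-N4 break, C1-C7 rises to a double bond, and N4-N8 rises to a triple bond. C9 also carries the ether oxygen, and you will want to keep that in mind.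

What barrier would someone reason toward from this alone? The forecaster reasoned that dinitrogen would be a superb leaving group. It reasoned that the electron deficiency developing at C7 would pull the migrating carbon across. The forecaster argued that the ether oxygen on C9 should ease the shift. The forecaster judged that the barrier would be that of a thermal, uncatalysed loss of dinitrogen, lowered somewhat by this donor.

And the geometry? The forecaster expected C7-N4 to be the bond that stretches most. It reasoned that C9-C1 would be only modestly elongated. The forecaster inferred a central transition state overall from one advanced coordinate, one early coordinate and a large release of energy.

Now you can turn to the calculation. The level is ωB97M-V/def2-TZVP//B3LYP-D3(BJ)/def2-SVP in the gas phase and the energies are given in enthalpy, unless something else is named; a barrier is counted from the reactant at its lowest located minimum. How high is the climb? The calculation gives a barrier in enthalpy above the reactant at its lowest located minimum at ωB97M-V/def2-TZVP//B3LYP-D3(BJ)/def2-SVP in the gas phase that comes to 35.8 kcal/mol. The blind forecast of 27.0 kcal/mol for the barrier in enthalpy above the reactant at its lowest located minimum at ωB97M-V/def2-TZVP//B3LYP-D3(BJ)/def2-SVP in the gas phase was 8.8 kcal/mol too low. For the step as a whole, you get a reaction energy in enthalpy between the separate, relaxed molecules of the two sides at ωB97M-V/def2-TZVP//B3LYP-D3(BJ)/def2-SVP in the gas phase that comes to -35.5 kcal/mol.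

Next, take the bonds one at a time, starting with the bond to nitrogen. For C7-N4 the computed path has C7-N4 at 1.31 Å at the reactant end of the path and C7-N4 at 2.03 Å at the transition state. The forecast of 1.95 Å for C7-N4 was 0.08 Å too short, which counts as a hit. Now go to the bond that C9 leaves. Here you find C9-C1 at 1.54 Å at the reactant end of the path and C9-C1 at 1.65 Å at the transition state. The forecast of 1.62 Å for C9-C1 was 0.03 Å too short, which counts as a hit. What about the new bond? The optimised structures have C9-C7 at 2.28 Å and C9-C7 at 1.52 Å at the product end of the path.

Lengths are one measure, and bond orders and charges are another. Bond orders are Wiberg bond orders in the IAO basis and charges are IAO charges, at B3LYP-D3(BJ)/def2-SVP. What of the charge on the departing nitrogen? You have N4 with a charge of 0.26 e at the reactant end of the path and N4 with a charge of 0.03 e at the transition state. Now compare the two breaking bonds. The bond order of C7-N4 at the transition state, 0.30, is smaller than that of C9-C1, 0.71.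

How far has each bond come, then? C7-N4 has made 78% of its change in bond order at the transition state, and C9-C1 has made 24% of its change in bond order. For the new bond, C9-C7 has made 16% of its change in bond order. What moves as the molecule crosses the barrier? The transition state carries a single imaginary frequency of 389i cm-1, and of the stretching of the three forming and breaking bonds in the imaginary mode, C7-N4 makes up 77%. Put all three bonds on one scale now: on average the three forming and breaking bonds stand at 39% of their change in bond order at the transition state. The blind forecast that the transition state would be central does not hold: the saddle point is early.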